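Student: How does this open chain turn into a ring, and what does the closure cost?

Tutor: Which atom has to reach which, and how close do they stand at the top of the climb? Start from the drawing: `C[C:7]#[N+:2][N-:4][C:3](C1OCCO1)=[O:6]>>C[c:7]1[n:2][n:4][c:3](C2OCCO2)[o:6]1`. As drawn, from left to right, this step is a ring closure of an N-acyl nitrile imine to a 1,3,4-oxadiazole.

Read the left side atom by atom. C7 carries a methyl group and a triple bond to N2, which bears the positive formal charge. N4 bears the negative formal charge and is joined to C3, the carbon of the carbonyl group, whose oxygen is O6. A five-membered ring with two oxygen atoms hangs on that carbonyl group, beside the reaction. The bond to make is C7-O6, and no bond breaks as drawn. The new ring has five atoms. Within it, C7-N2 drops from a triple to a double bond, C3-O6 drops to a single bond and N4-C3 gains double-bond character.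

How far apart are C7 and O6 at the saddle point, and how much of each change has happened there? The optimised structure has C7-O6 at 2.33 Å at the transition state, against C7-O6 at 1.36 Å at the product end of the path. The bond orders are of Wiberg's kind, in the IAO basis and the charges are IAO charges, at B3LYP-D3(BJ)/def2-SVP. The ring atoms at the saddle point have C7-O6 with a bond order of 0.21 at the transition state, C3-O6 with a bond order of 1.64 and N4-C3 with a bond order of 1.24. C7-O6 stands at 15% of its change in bond order, and the saddle point is early. The path runs in one stage.

What happens to the charges on the two atoms that meet? C7 starts with a charge of 0.11 e on C7 at the reactant end of the path and reaches a charge of 0.19 e on C7 at the transition state. O6 starts with a charge of -0.47 e on O6 at the reactant end of the path and reaches a charge of -0.46 e on O6 at the transition state.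

Now, how high is the climb? What follows is electronic energy at ωB97M-V/def2-TZVP on geometries from B3LYP-D3(BJ)/def2-SVP in the gas phase wherever nothing else is named, with each barrier counted from the reactant at its lowest located minimum. The calculation gives a barrier in electronic energy above the reactant at its lowest located minimum at ωB97M-V/def2-TZVP//B3LYP-D3(BJ)/def2-SVP in the gas phase that comes to 5.5 kcal/mol. And where does the step end? It closes with a -39.0 kcal/mol reaction energy in electronic energy between the separate, relaxed molecules of the two sides at ωB97M-V/def2-TZVP//B3LYP-D3(BJ)/def2-SVP in the gas phase.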